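Start with what you can read off the drawing: `CC(C)(C)[C:5]#[N+:9][CH2-:7].CS[C:1]#[CH:8]>>CS[C:1]1=[CH:8][CH2:7][N:9]=[C:5]1C(C)(C)C`. Which groups sit where? C5 carries the tert-butyl group, and C1 carries the methylthio group. C8 bears one hydrogen, and C7 is a methylene end, with N9 between C5 and C7. Two bonds form here, C5-C1 and C7-C8. The product, `CSC1=CCN=C1C(C)(C)C`, has a five-membered ring.

What is different in the second member? Swap the tert-butyl group for a phenyl group and you have the dipole `[CH2-:7][N+:9]#[C:5]c1ccccc1`, which meets the same alkyne, `C#CSC`. The change sits directly on C5, an atom that forms a new bond, and the rest of the reaction stays as drawn.

So what should a group in that position do? The forecaster reasoned that the phenyl group would spread the charge of the dipole over its ring and stabilize the starting molecule. It reasoned that the transition state would partly disrupt this conjugation. The forecaster thought that the tert-butyl group would offer no such conjugation and would leave a more reactive dipole. It judged that the size of the tert-butyl group near C1 would push the other way. It concluded that this penalty would be outweighed by the electronic effect. The forecaster expected the tert-butyl member to have the lower barrier, and it guessed a size for the gap.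

What follows is electronic energy at ωB97M-V/def2-TZVP on geometries from B3LYP-D3(BJ)/def2-SVP in the gas phase, with each barrier counted from the separated molecules, wherever nothing else is named. On the direction of the effect, the blind forecast that the tert-butyl member would have the lower barrier holds: the barrier in electronic energy above the separated molecules at ωB97M-V/def2-TZVP//B3LYP-D3(BJ)/def2-SVP in the gas phase for the phenyl member, 4.7 kcal/mol, is higher than that for the tert-butyl member, 3.3 kcal/mol. The blind forecast of 2.5 kcal/mol for the gap by which the tert-butyl member would lie below the other, both barriers taken in electronic energy above the separated molecules at ωB97M-V/def2-TZVP//B3LYP-D3(BJ)/def2-SVP in the gas phase, came out 1.1 kcal/mol too large, which counts as a hit.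

What does the one change do to the barrier, stated from one member to the other? The barrier in electronic energy above the separated molecules at ωB97M-V/def2-TZVP//B3LYP-D3(BJ)/def2-SVP in the gas phase of the tert-butyl member lies 1.4 kcal/mol below that of the phenyl member.

Now go to the two transition states and ask what the group on C5 touches. The bond at that atom is C5-C1, with the tert-butyl or phenyl group right beside the new bond. The next bond to look at is C7-C8, at the other end of the dipole. Then come the charges on the four carbons that form bonds. How far have the bonds come in each member, how is the charge spread, and how evenly do the two bonds move? By bond order is meant the Wiberg bond order in the IAO basis, by charge the IAO charge, at B3LYP-D3(BJ)/def2-SVP. The two members are about the same in the mean share of their change in bond order that the two forming bonds have made, the charge on C5, the charge on C7, the charge on C1, the charge on C8 and the synchronicity, all at the transition state.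

Where does that place the saddle point on the path? The transition state is early in both members.

Now take the step to its end, the ring product in each member. The reaction energy in electronic energy between the separate, relaxed molecules of the two sides at ωB97M-V/def2-TZVP//B3LYP-D3(BJ)/def2-SVP in the gas phase for the phenyl member, -96.5 kcal/mol, and that for the tert-butyl member, -97.2 kcal/mol, are about the same.

You have one thing left to do, and that is to hold a second pair of barriers against the first: the barrier in electronic energy above the separated molecules at B3LYP-D3(BJ)/def2-SVP in the gas phase for the tert-butyl member, 0.1 kcal/mol, is lower than that for the phenyl member, 1.5 kcal/mol.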